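`C[Se@@:1](=[O:7])[C:8]1([CH:3]2CCCC2)CCC1`

Take the reactant end of the path, where every bond stands as drawn. Se1 carries three groups: a methyl group, the doubly bonded oxygen O7 and the carbon C8. C8 is a member of a four-membered ring, and its neighbour C3 is a member of a five-membered ring; the single bond C3-C8 joins the two rings. H3 is bonded to C3. Counting along the bonds, the chain from O7 to H3 runs through Se1, C8 and C3.

The reaction as drawn is `C[Se@@:1](=[O:7])[C:8]1([CH:3]2CCCC2)CCC1>>C[Se:1][OH:7].C1C[C:8](=[C:3]2CCCC2)C1`. As drawn, from left to right, this step is a selenoxide syn elimination.

Reading the two sides against each other, H3-O7 forms, while H3-C3 and C8-Se1 break. C3-C8 rises to a double bond, and Se1-O7 drops to a single bond. H3 thus passes from carbon to oxygen. The selenium product keeps its methyl group and holds H3-O7 as its new bond, and the hydrocarbon product has C3 and C8 as the two ends of a double bond that links the five-membered ring to the four-membered one. What the drawing leaves open is the path between these two ends: how the changes in these bonds are spaced, and what energy they cost.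

Unless something else is named, barriers are counted from the minimum at the reactant end of the path and given in electronic energy, in the gas phase, at B3LYP-D3(BJ)/def2-SVP. By bond order is meant the Wiberg bond order in the IAO basis.

On the climb, the atoms to watch are H3, O7, C3, C8 and Se1. Once 27% of the stretch of the path in which the bonds change lies behind, the electronic energy at B3LYP-D3(BJ)/def2-SVP in the gas phase has come to 8.5 kcal/mol above the minimum at the reactant end of the path; H3-O7 measures 1.77 Å (bond order 0.10), H3-C3 measures 1.11 Å (0.82), C8-Se1 measures 2.26 Å (0.68).

Where does the transition state lie? The transition state comes at 64% of the stretch of the path in which the bonds change. The bonds to read at the saddle point are H3-O7, H3-C3 and C8-Se1. Once 64% of the stretch of the path in which the bonds change lies behind, the electronic energy at B3LYP-D3(BJ)/def2-SVP in the gas phase has come to 16.4 kcal/mol above the minimum at the reactant end of the path; H3-O7 measures 1.35 Å (bond order 0.35), H3-C3 measures 1.26 Å (0.53), C8-Se1 measures 2.55 Å (0.40).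

How high does the path climb? The calculation gives a barrier of 16.4 kcal/mol at B3LYP-D3(BJ)/def2-SVP in the gas phase, in electronic energy, above the minimum at the reactant end of the path. Beside it stands a barrier of 24.3 kcal/mol at ωB97M-V/def2-TZVP//B3LYP-D3(BJ)/def2-SVP in the gas phase, in electronic energy, above the minimum at the reactant end of the path.

How far have the forming and breaking bonds come at the saddle point? At the transition state the three forming and breaking bonds stand, on average, at 45% of their change in bond order; under 40% counts as early and over 60% as late, so it is central; the per cent of the stretch measures something else, the place on the way.

Do H3-C3 and H3-O7 change together or one after the other? Along the path H3-C3 and H3-O7 change together. And how do these two bonds at H3 stand against each other at the saddle point? At the transition state, H3-C3 and H3-O7 are about equally far along. The path runs in one stage.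

The path goes on beyond the point at 64% of the stretch of the path in which the bonds change: the energy there is still 29.5 kcal/mol above the minimum at the product end of the path. The calculation assigns the step a -13.1 kcal/mol reaction energy at B3LYP-D3(BJ)/def2-SVP in the gas phase, in electronic energy, between the minima at the two ends of the path.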